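Look at what sits on the reacting atoms in `CC[C:8]#[C:2][CH2:9][O:4][S@@:1](=O)CC>>CC[C:8](=[C:2]=[CH2:9])[S@:1](=O)(CC)=[O:4]`. C8 carries an ethyl group and is triple-bonded to C2. C2 is joined to the methylene carbon C9, and C9 carries O4. O4 is the link to the sulfur atom S1, which also holds an ethyl group and a second oxygen. Reading across the arrow, C8-S1 forms and C9-O4 breaks. C2-C9 rises to a double bond, and O4-S1 rises to a double bond as well. C8-C2, a triple bond on the left, is drawn double on the right. In the product sulfur is bound directly to C8, and C9 is a terminal methylene carbon. At the transition state the reacting atoms form a ring of five atoms.

The step drawn here, read from left to right, is a [2,3] rearrangement of a propargyl sulfinate to an allenyl sulfone.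

Three things stand open. How high is the barrier for this step? Does that height move when the bare electronic energy is replaced by another kind of energy? And from which point on the path does the count start?

Unless something else is named, an energy here is an electronic energy at ωB97M-V/def2-TZVP on geometries from B3LYP-D3(BJ)/def2-SVP in the gas phase, and a barrier is counted from the reactant at its lowest located minimum. For this step the calculation finds a 34.4 kcal/mol barrier in electronic energy above the reactant at its lowest located minimum at ωB97M-V/def2-TZVP//B3LYP-D3(BJ)/def2-SVP in the gas phase.

Zero-point energy is the next term to bring in, and the climb comes out as a 32.8 kcal/mol barrier in electronic energy with zero-point energy above the reactant at its lowest located minimum at ωB97M-V/def2-TZVP//B3LYP-D3(BJ)/def2-SVP in the gas phase. At B3LYP-D3(BJ)/def2-SVP in the gas phase, electronic energy with zero-point energy in place of electronic energy lowers the barrier, counted from the reactant at its lowest located minimum, by 1.6 kcal/mol. With enthalpy the computed figure is a 32.5 kcal/mol barrier in enthalpy above the reactant at its lowest located minimum at ωB97M-V/def2-TZVP//B3LYP-D3(BJ)/def2-SVP in the gas phase. At B3LYP-D3(BJ)/def2-SVP in the gas phase, enthalpy in place of electronic energy lowers the barrier, counted from the reactant at its lowest located minimum, by 1.9 kcal/mol.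

The next quantity is the one that goes into a rate: the gap that separates the transition state from the reactant, with the thermal terms included. In the calculation this stands as a 34.4 kcal/mol barrier in free energy (harmonic, 1 atm) above the reactant at its lowest located minimum at ωB97M-V/def2-TZVP//B3LYP-D3(BJ)/def2-SVP in the gas phase. At B3LYP-D3(BJ)/def2-SVP in the gas phase, free energy (harmonic, 1 atm) in place of electronic energy moves the barrier, counted from the reactant at its lowest located minimum, by 0.0 kcal/mol, which counts as about the same. The treatment of the low modes is a further choice, and with it the step has a 33.6 kcal/mol barrier in free energy (low modes after Grimme, 1 atm) above the reactant at its lowest located minimum at ωB97M-V/def2-TZVP//B3LYP-D3(BJ)/def2-SVP in the gas phase. At B3LYP-D3(BJ)/def2-SVP in the gas phase, free energy (low modes after Grimme, 1 atm) in place of electronic energy moves the barrier, counted from the reactant at its lowest located minimum, by 0.8 kcal/mol, which counts as about the same.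

The standard state is the last choice among the kinds of energy. Here the harmonic treatment gives a 34.4 kcal/mol barrier in free energy (harmonic, 1 M) above the reactant at its lowest located minimum at ωB97M-V/def2-TZVP//B3LYP-D3(BJ)/def2-SVP in the gas phase. The low-mode treatment on the same standard state gives a 33.6 kcal/mol barrier in free energy (low modes after Grimme, 1 M) above the reactant at its lowest located minimum at ωB97M-V/def2-TZVP//B3LYP-D3(BJ)/def2-SVP in the gas phase.

Now the starting point. Every barrier so far is counted from the reactant at its lowest located minimum. The path itself begins at the minimum at its reactant end, and this is a starting point of its own. From that point the calculation has a 33.4 kcal/mol barrier in electronic energy above the minimum at the reactant end of the path at ωB97M-V/def2-TZVP//B3LYP-D3(BJ)/def2-SVP in the gas phase.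

Now to where the step leads. The step comes out with a reaction energy of -1.5 kcal/mol in electronic energy between the minima at the two ends of the path at B3LYP-D3(BJ)/def2-SVP in the gas phase. The calculation ends on a reaction energy of -12.3 kcal/mol in electronic energy between the minima at the two ends of the path at ωB97M-V/def2-TZVP//B3LYP-D3(BJ)/def2-SVP in the gas phase.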